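`C/[C:5](=[N:8]/O)[C:2](=[O:7])[NH2:4]`

Note to self, the bonds to make and break here: N4-N8 and C2-N4, in `C/[C:5](=[N:8]/O)[C:2](=[O:7])[NH2:4]>>C[C:5]([N:8](O)[NH2:4])=[C:2]=[O:7]`. The steps classed with this one are steps that start from one molecule, taken from a public data set and computed anew; they share one pattern of bonds with it: a nitrogen-nitrogen bond forms, a carbon-nitrogen bond breaks, a carbon-carbon single bond becomes a double bond and a carbon-nitrogen double bond becomes a single bond. In the steps of one class the same bonds change and the same ones share an atom; the members have at most 9 non-hydrogen atoms. The reactant is one small open-chain molecule, the oxime of pyruvamide. C5 is the oxime carbon: it bears a methyl group, is double-bonded to N8 and is single-bonded to C2. N8 carries a hydroxyl group. C2 is the amide carbon, bonded to the carbonyl oxygen O7 and to N4, an amino nitrogen with two hydrogens. N4 and N8 start unbonded, and the chain between them runs through C2 and C5. In the step, N4-N8 forms and C2-N4 breaks, so the amino group ends up on N8 and leaves C2. C2-C5 rises to a double bond, and C5-N8 drops to a single bond. At the saddle point N4, C2, C5 and N8 form a ring of four atoms, and O7 lies outside it. The product is a ketene: C2 now bears two double bonds, to C5 and O7, and N8 now bears C5, the hydroxyl group and the amino group through three single bonds. The two barriers told here count from the minimum at the reactant end of the path; in this class one molecule passes through the saddle point; all at B3LYP-D3(BJ)/def2-SVP in the gas phase, the geometries and harmonic frequencies too. At absolute zero the vibrations still hold energy, the zero-point energy; its change up to the saddle point corrects the electronic barrier. This step's barrier goes from 89.2 kcal/mol in electronic energy to 87.0 kcal/mol with zero-point energy: by -2.2 kcal/mol. Four in five of 56 counted steps of the class show a correction from -2.8 kcal/mol to -1.5 kcal/mol, median -2.1 kcal/mol; this step's correction lies inside that range. On a further step of the class take 2.1 kcal/mol off the electronic barrier and keep a margin of 0.7 kcal/mol: that held in at least four of five counted steps. 89.2 kcal/mol less 2.1 kcal/mol leaves 87.1 kcal/mol; computed: 87.0 kcal/mol; the gap, 0.1 kcal/mol, lies inside the margin.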